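`[NH:6]=[NH:4].COC(OC)[C:7]#[CH:9]`

Bonds to make and break, by label: H6-C9 forms and H6-N6 breaks, and H4-C7 forms and N4-H4 breaks. So H6 passes from N6 to C9, and H4 passes from N4 to C7. The whole change as drawn: `[NH:6]=[NH:4].COC(OC)[C:7]#[CH:9]>>COC(OC)[CH:7]=[CH2:9].[N:6]#[N:4]`.

Two molecules go in. The hydrogen carrier is `[NH:6]=[NH:4]`: two nitrogens, N6 and N4, joined by a double bond, each with one hydrogen and nothing else on it. There are no other heavy atoms in this molecule. The second molecule is the alkyne `COC(OC)[C:7]#[CH:9]`. Its reacting atoms are the two carbons of the triple bond. C9 is the end carbon and carries one hydrogen of its own, which is unlabelled and stays on C9 throughout. C7 is the inner carbon and has no hydrogen. Its other neighbour is a saturated carbon that carries one hydrogen and two methoxy groups. This dimethoxymethyl group is the only substituent on the triple bond, and none of its atoms is labelled. Its bonds are the same on both sides of the equation.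

Two molecules come out. The organic product is the alkene `COC(OC)[CH:7]=[CH2:9]`. C9-C7 is drawn triple in the alkyne and double here. C9 is now a methylene end, with the former H6 beside the hydrogen it already had. C7 now carries the former H4 and the dimethoxymethyl group, which stays on C7 and keeps both methoxy groups. The other product is `[N:6]#[N:4]`, the two nitrogens stripped of their hydrogens: N6-N4 is drawn double in the reactant and triple in this molecule. Each nitrogen gives up one hydrogen and each carbon of the triple bond takes one, all in the same step.

As drawn, this reaction is a diimide reduction of an alkyne; a card of that class is counted over 43 such reactions that we have computed ourselves, each with a path that joins its two ends; all of them pair diimide in its cis form with ethyne or another terminal alkyne. A barrier counts from the separated molecules; all energies are electronic, at ωB97M-V/def2-TZVP//B3LYP-D3(BJ)/def2-SVP in the gas phase. The card's median barrier is 3.4 kcal/mol, and eight of ten of its barriers lie between 2.1 kcal/mol and 3.9 kcal/mol. Tried on its own members, each left out in turn, the median of the others misses the calculated barrier by 0.6 kcal/mol on the mean; 95% of these estimates lie within two kcal/mol. Left out in its turn, this reaction is given 3.4 kcal/mol. Calculated, the barrier is 1.2 kcal/mol. Against the card's middle eight tenths this barrier lies under the span's lower end. At 2.2 kcal/mol too high, the estimate's miss is larger than the card's mean error of 0.6 kcal/mol. At the saddle point, H6-C9: between 1.67 Å and 1.75 Å in eight of ten of the card's reactions, 1.72 Å by the card's estimate, 1.72 Å in the calculation; H4-C7: between 1.72 Å and 1.78 Å in eight of ten of the card's reactions, 1.75 Å by the card's estimate, 1.76 Å in the calculation; H6-N6: between 1.11 Å and 1.13 Å in eight of ten of the card's reactions, 1.11 Å by the card's estimate, 1.11 Å in the calculation; N4-H4: between 1.10 Å and 1.11 Å in eight of ten of the card's reactions, 1.11 Å by the card's estimate, 1.11 Å in the calculation. By how far its bonds have changed, this is an early transition state.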